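In `Br[C:5]#[N+:2][O-:3].C[C:7](c1ncco1)=[O:8]>>C[C@@:7]1(c2ncco2)[O:3][N:2]=[C:5](Br)[O:8]1`, two bonds have to be made, C5-O8 and O3-C7, and none is drawn as broken. O8-C7 drops to a single bond, and the C5-N2 triple bond becomes a double bond. The product carries a five-membered ring of C7, O3, N2, C5 and O8, with bromine on C5 and the methyl group and the oxazole ring on C7. The step drawn here, read from left to right, is a 1,3-dipolar cycloaddition of a nitrile oxide to a carbonyl group.

How high is the barrier of this step? From which zero is it counted, and how far does the number move with the level of theory and with the medium?

For what comes next, barriers are counted from the separated molecules; unless something else is named they are given in electronic energy, in the gas phase, at ωB97M-V/def2-TZVP//B3LYP-D3(BJ)/def2-SVP. At the saddle point the reacting atoms form a ring of five atoms. For this structure the calculation finds a barrier in electronic energy above the separated molecules at ωB97M-V/def2-TZVP//B3LYP-D3(BJ)/def2-SVP in the gas phase that comes to 11.7 kcal/mol.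

The two partners also meet in a complex, and that minimum is a starting point of its own. From there the same saddle point stands at a barrier in electronic energy above the complex of the two partners at ωB97M-V/def2-TZVP//B3LYP-D3(BJ)/def2-SVP in the gas phase that comes to 17.6 kcal/mol.

The two zeros can also be compared at the level used for the geometries. Counted from the complex of the two partners the barrier in electronic energy at B3LYP-D3(BJ)/def2-SVP in the gas phase is 7.6 kcal/mol higher than counted from the separated molecules. Keep basis-set superposition in mind: with a double-zeta basis, partners that sit close use each other's basis functions, so the complex and the saddle point both come out a few kcal/mol too low relative to the separated molecules.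

What happens when the structures stay fixed and only the method of the energy changes? With the saddle point and the minima on both sides kept as optimised at B3LYP-D3(BJ)/def2-SVP, the barrier in electronic energy above the separated molecules in the gas phase comes to 8.9 kcal/mol at B3LYP-D3(BJ)/def2-SVP, 11.8 kcal/mol at M06-2X/6-31G(d), 11.4 kcal/mol at PBE0-D3(BJ)/def2-TZVP and 11.7 kcal/mol at ωB97M-V/def2-TZVP. Set against B3LYP-D3(BJ)/def2-SVP, M06-2X/6-31G(d)//B3LYP-D3(BJ)/def2-SVP raises the barrier, counted from the separated molecules, by 2.9 kcal/mol, both in electronic energy in the gas phase. Likewise, set against B3LYP-D3(BJ)/def2-SVP, PBE0-D3(BJ)/def2-TZVP//B3LYP-D3(BJ)/def2-SVP raises the barrier, counted from the separated molecules, by 2.5 kcal/mol, both in electronic energy in the gas phase.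

What does a continuum medium do to the barrier? Two solvents appear here, each with two models. Going from the gas phase to a conductor-like polarizable continuum model of acetonitrile at B3LYP-D3(BJ)/def2-SVP, in electronic energy, raises the barrier, counted from the separated molecules, by 3.0 kcal/mol, and going from the gas phase to the SMD (solvation model based on density) continuum model of acetonitrile at B3LYP-D3(BJ)/def2-SVP, in electronic energy, raises the barrier, counted from the separated molecules, by 2.3 kcal/mol. In the second solvent, going from the gas phase to a conductor-like polarizable continuum model of toluene at B3LYP-D3(BJ)/def2-SVP, in electronic energy, raises the barrier, counted from the separated molecules, by 1.6 kcal/mol, and going from the gas phase to the SMD (solvation model based on density) continuum model of toluene at B3LYP-D3(BJ)/def2-SVP, in electronic energy, raises the barrier, counted from the separated molecules, by 1.8 kcal/mol.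

Where does the step lead? The path closes with a reaction energy of -24.6 kcal/mol in electronic energy between the minima at the two ends of the path at B3LYP-D3(BJ)/def2-SVP in the gas phase. The calculation also finds a reaction energy of -35.6 kcal/mol in electronic energy between the minima at the two ends of the path at ωB97M-V/def2-TZVP//B3LYP-D3(BJ)/def2-SVP in the gas phase.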